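`[H]/[N:5]=[C:6](/[C:8](N)=[C:9](C)C)[NH2:3]>>C[C:9](C)([C:8](N)=[C:6]=[NH:5])[NH2:3]`

What happens to the charge on N3, the nitrogen of the migrating amino group, while it sits between C6 and C9?

The reactant `[H]/[N:5]=[C:6](/[C:8](N)=[C:9](C)C)[NH2:3]` is an amidine carbon, C6, bearing an imine nitrogen, an amino group and an alkenyl carbon, C8. That carbon carries an amino group of its own and is drawn with a double bond to C9, which holds two methyl groups. In the product `C[C:9](C)([C:8](N)=[C:6]=[NH:5])[NH2:3]` the amino nitrogen N3 stands on C9. C9-N3 forms and C6-N3 breaks. C8-C9 drops to a single bond, and C8-C6 rises to a double bond. Four labelled atoms, C6, C8, C9 and N3, make up the ring at the transition state, with N5 attached to C6 outside it.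

Bond by bond, the Wiberg order (IAO basis, at B3LYP-D3(BJ)/def2-SVP) at the reactant end of the path, then at the transition state, then at the product end: C9-N3 0.01, 0.55, 1.00; C6-N3 1.17, 0.87, 0.01; C8-C9 1.69, 1.14, 0.94; C8-C6 1.00, 1.32, 1.71; C6-N5 1.75, 1.65, 2.07.

The amino group leaves the amidine carbon and arrives at the dimethyl-substituted carbon in the same step. For the amino group on its way, the synchronicity at the transition state is 0.65: it is counted only over the bonds that form or break (C9-N3 and C6-N3), not over those that only change their order, and 1 would mean that all of them have gone through the same share of their change in bond order.

Reactant end of the path, transition state, product end: in that order, the labelled atoms' IAO charges, at B3LYP-D3(BJ)/def2-SVP, in e: C9 -0.06, 0.20, 0.16; C8 0.07, -0.12, -0.04; C6 0.26, 0.18, 0.15; N3 -0.49, -0.38, -0.55; N5 -0.52, -0.58, -0.38.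

N3 is the nitrogen of the amino group that travels, bonded to two hydrogens throughout and to one carbon at each end of the path. In the calculation, N3 is more positive at the transition state than at either end of the path: by 0.11 e than at the reactant end, by 0.17 e than at the product end.

C8 is the middle carbon of the three-carbon chain, the one that keeps its own amino group and lies between C6 and C9. By the computed charges, among the labelled atoms C8 has become more negative by 0.19 e on the way to the transition state, more than any other.

C9 is the carbon with the two methyl groups, the alkene end in the reactant and the atom that receives the new bond to nitrogen. On this atom the change runs the other way: among the labelled atoms C9 has become more positive by 0.26 e on the way to the transition state, more than any other.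

For the passage of the amino group across the four-membered ring of C6, C8, C9 and N3 the calculation gives a barrier of 67.3 kcal/mol in electronic energy above the minimum at the reactant end of the path at ωB97M-V/def2-TZVP//B3LYP-D3(BJ)/def2-SVP in the gas phase.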